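Look at `CC(N=O)/C(N)=N\O` beside `C/C=C(\N)N(O)N=O` and put yourself in the place of a forecaster who has only these two drawings. The forecaster thought at once of a nitroso group walking from carbon to nitrogen along a chain of three atoms. You can read the bookkeeping off the labelled reaction, `C[CH:2]([N:6]=[O:7])/[C:8](N)=[N:3]\O>>C/[CH:2]=[C:8](\N)[N:3](O)[N:6]=[O:7]`. The C2-N6 bond breaks. The N3-N6 bond forms. C2-C8 rises to a double bond, and C8-N3 drops to a single bond. The oxygen O7 stays on N6 throughout and travels with it.

How would such a shift look at its highest point? The forecaster reasoned that the lone pair on N6 could reach toward N3 while the old link to carbon was still stretching. It pictured N6 as a bridge over the span between the two ends, and it expected the old and the new bond to be stretched to the same length there. The forecaster argued that breaking and making would balance each other, and that the reshuffling of the double bonds would be shared between them. The transition state should therefore be central, in the forecaster's view. And the height? The forecaster thought that a shift through four centres would be costly, but it reasoned that the help of the lone pair would keep the cost within reach.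

Now to the optimised saddle point. Four of the labelled atoms, C2, C8, N3 and N6, make up a ring there, and O7 hangs outside it. Take the new bond to begin with. The calculation finds an N3-N6 distance of 2.03 Å at the transition state, on the way to an N3-N6 distance of 1.32 Å at the product end of the path. The blind forecast of 2.05 Å for N3-N6 at the transition state is 0.02 Å longer than the calculated value and counts as a hit.

What about the bond that has to go? It starts from a C2-N6 distance of 1.50 Å at the reactant end of the path, and the saddle point shows a C2-N6 distance of 2.44 Å at the transition state. On this length, the forecast of 2.05 Å for C2-N6 is 0.39 Å shorter than the calculated value.

Lengths are one way to follow a bond; you can also ask how much bonding is left in it. A word on terms: by bond order is meant the Wiberg bond order in the IAO basis, by charge the IAO charge, at B3LYP-D3(BJ)/def2-SVP. The departing link keeps a C2-N6 bond order of 0.29 at the transition state, and the arriving one has an N3-N6 bond order of 0.45. Along the backbone you find a C2-C8 bond order of 1.38 and a C8-N3 bond order of 1.17. How far has each of the two main bonds come? C2-N6 stands at 75% of its change in bond order, whereas N3-N6 stands at 33% of its change in bond order. In the computed sequence, at the transition state, C2-N6 is further along than N3-N6. The forecaster's guess that breaking and making would balance, with both bonds stretched to the same length, does not hold. Put onto one scale, the two forming and breaking bonds have made 54% of their change in bond order on average at the transition state, and the measure of evenness comes out as a synchronicity of 0.61 at the transition state. As to where the saddle point lies on the path, the blind forecast that the transition state would be central holds: the saddle point is central.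

That leaves the energy, and you need the convention for it: energies are given in electronic energy at ωB97M-V/def2-TZVP//B3LYP-D3(BJ)/def2-SVP in the gas phase, unless something else is named, and a barrier is counted from the minimum at the reactant end of the path. The product end of the path gives a reaction energy of 14.8 kcal/mol in electronic energy between the minima at the two ends of the path at ωB97M-V/def2-TZVP//B3LYP-D3(BJ)/def2-SVP in the gas phase. How high is the climb to the four-membered ring? The computed path has a barrier of 36.6 kcal/mol in electronic energy above the minimum at the reactant end of the path at ωB97M-V/def2-TZVP//B3LYP-D3(BJ)/def2-SVP in the gas phase. The blind forecast of 33.0 kcal/mol for the barrier in electronic energy above the minimum at the reactant end of the path at ωB97M-V/def2-TZVP//B3LYP-D3(BJ)/def2-SVP in the gas phase lies 3.6 kcal/mol under the calculated value.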